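In `Br[C:4]#[N+:6][O-:3].c1coc([C:1]2=[CH:5]CCC2)c1>>Br[C:4]1=[N:6][O:3][C@@H:5]2CCC[C@:1]12c1ccco1`, C4 carries the bromine and is bonded to N6, and N6 is bonded to O3; the formal positive charge stands on N6 and the formal negative charge on O3. In the other partner, C1 bears the furan ring and C5 bears one hydrogen, and these two carbons are joined by the double bond of a five-membered carbocycle. Two bonds form, C4-C1 and O3-C5, while C1-C5 drops to a single bond and C4-N6 drops from a triple to a double bond. The product thus contains a new five-membered ring made up of C4, N6, O3, C5 and C1, fused to the carbocycle. The step drawn here, read from left to right, is a 1,3-dipolar cycloaddition of a nitrile oxide to an alkene.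

How high is the saddle point of this step? In which kind of energy is that height quoted, and from which zero is it counted? The discussion needs a convention before it can give any figure. Unless something else is named, barriers are counted from the separated molecules and given in electronic energy, in the gas phase, at ωB97M-V/def2-TZVP//B3LYP-D3(BJ)/def2-SVP. On this footing the step faces a 9.8 kcal/mol barrier above the separated molecules, in electronic energy at ωB97M-V/def2-TZVP//B3LYP-D3(BJ)/def2-SVP in the gas phase.

The same saddle point can be quoted in other kinds of energy. Zero-point energy comes in with a 10.3 kcal/mol barrier above the separated molecules, in electronic energy with zero-point energy at ωB97M-V/def2-TZVP//B3LYP-D3(BJ)/def2-SVP in the gas phase. Enthalpy gives a 9.6 kcal/mol barrier above the separated molecules, in enthalpy at ωB97M-V/def2-TZVP//B3LYP-D3(BJ)/def2-SVP in the gas phase. The harmonic free energy gives a 22.7 kcal/mol barrier above the separated molecules, in free energy (harmonic, 1 atm) at ωB97M-V/def2-TZVP//B3LYP-D3(BJ)/def2-SVP in the gas phase.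

The treatment of low modes after Grimme places the entropy of each vibration between that of a harmonic oscillator and that of a free rotor, closer to the rotor the softer the vibration, while zero-point energy and enthalpy stay harmonic. With this treatment the step has a 23.1 kcal/mol barrier above the separated molecules, in free energy (low modes after Grimme, 1 atm) at ωB97M-V/def2-TZVP//B3LYP-D3(BJ)/def2-SVP in the gas phase.

The standard state is the remaining choice. For the harmonic treatment, the alternative standard state gives a 20.9 kcal/mol barrier above the separated molecules, in free energy (harmonic, 1 M) at ωB97M-V/def2-TZVP//B3LYP-D3(BJ)/def2-SVP in the gas phase. For the treatment after Grimme, it gives a 21.2 kcal/mol barrier above the separated molecules, in free energy (low modes after Grimme, 1 M) at ωB97M-V/def2-TZVP//B3LYP-D3(BJ)/def2-SVP in the gas phase.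

All of these heights start from the separated molecules. The two partners also form a complex, and this offers a second zero. Counted from there, the step has a 15.8 kcal/mol barrier above the complex of the two partners, in electronic energy at ωB97M-V/def2-TZVP//B3LYP-D3(BJ)/def2-SVP in the gas phase. The free energy with low modes after Grimme gives a 17.4 kcal/mol barrier above the complex of the two partners, in free energy (low modes after Grimme, 1 atm) at ωB97M-V/def2-TZVP//B3LYP-D3(BJ)/def2-SVP in the gas phase.

How far apart do the two zeros lie? Counted from the complex of the two partners the barrier in electronic energy at B3LYP-D3(BJ)/def2-SVP in the gas phase is 8.0 kcal/mol higher than counted from the separated molecules. Keep basis-set superposition in mind: with a double-zeta basis, partners that sit close use each other's basis functions, so the complex and the saddle point both come out a few kcal/mol too low relative to the separated molecules.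

Where does the step lead? The path ends at `BrC1=NO[C@@H]2CCC[C@]12c1ccco1`. The step has a reaction energy of -40.9 kcal/mol between the minima at the two ends of the path, in electronic energy at B3LYP-D3(BJ)/def2-SVP in the gas phase. The step also has a reaction energy of -51.6 kcal/mol between the minima at the two ends of the path, in electronic energy at ωB97M-V/def2-TZVP//B3LYP-D3(BJ)/def2-SVP in the gas phase.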